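Which bonds have to be made and broken in `Fc1ccccc1[C@H:11]1[CH2:6][C@H:10]2[CH:8]=[CH:1][C@@H:4]1[CH:9]=[CH:2]2>>Fc1ccccc1[CH:11]=[CH2:6].[cH:10]1[cH:8][cH:1][cH:4][cH:9][cH:2]1`? None has to be made between atoms that were apart. Two have to break: C10-C6 and C4-C11. C11 and C6 stay joined, and C11-C6 rises to a double bond, which carries the fluorine-bearing ring away as an alkene. The carbons C10, C8, C1, C4, C9 and C2 already make up a six-membered ring in the drawing, and they leave as the arene. The step drawn here, read from left to right, is a retro-Diels-Alder loss of an alkene from a bicyclooctadiene to an arene.

A careful reader asks what any energy for this step actually refers to. The saddle point and the minima on both sides were optimised at B3LYP-D3(BJ)/def2-SVP, and every other level named here is a single point on those geometries. That leaves three questions open. How high is the barrier at the geometry's own level? What do the other two levels give on those structures? And how far from the first value does each of them stand? Barriers are counted from the reactant at its lowest located minimum; unless something else is named they are given in electronic energy, in the gas phase, at B3LYP-D3(BJ)/def2-SVP.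

Start at the level of the geometry, where the step faces a barrier in electronic energy above the reactant at its lowest located minimum at B3LYP-D3(BJ)/def2-SVP in the gas phase that comes to 23.2 kcal/mol. The first single point carries a barrier in electronic energy above the reactant at its lowest located minimum at B3LYP-D3(BJ)/6-31G(d)//B3LYP-D3(BJ)/def2-SVP in the gas phase that comes to 23.1 kcal/mol. The second single point, with its own basis set, brings a barrier in electronic energy above the reactant at its lowest located minimum at B3LYP-D3(BJ)/def2-TZVP//B3LYP-D3(BJ)/def2-SVP in the gas phase that comes to 20.9 kcal/mol.

A barrier leaves another matter untouched: how do the alkene and the arene, once apart, stand against the bicyclic reactant? For the two sides of this step, the geometry's own level has a reaction energy of -8.1 kcal/mol in electronic energy between the separate, relaxed molecules of the two sides at B3LYP-D3(BJ)/def2-SVP in the gas phase. The first single point places a reaction energy of -8.1 kcal/mol in electronic energy between the separate, relaxed molecules of the two sides at B3LYP-D3(BJ)/6-31G(d)//B3LYP-D3(BJ)/def2-SVP in the gas phase beside it. The second single point then offers a reaction energy of -14.1 kcal/mol in electronic energy between the separate, relaxed molecules of the two sides at B3LYP-D3(BJ)/def2-TZVP//B3LYP-D3(BJ)/def2-SVP in the gas phase.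

What remains is the size of each shift in the barrier, taken in the same order. For the first single point, set against B3LYP-D3(BJ)/def2-SVP, B3LYP-D3(BJ)/6-31G(d)//B3LYP-D3(BJ)/def2-SVP moves the barrier, counted from the reactant at its lowest located minimum, by 0.1 kcal/mol, which counts as about the same, both in electronic energy in the gas phase. For the second, set against B3LYP-D3(BJ)/def2-SVP, B3LYP-D3(BJ)/def2-TZVP//B3LYP-D3(BJ)/def2-SVP lowers the barrier, counted from the reactant at its lowest located minimum, by 2.3 kcal/mol, both in electronic energy in the gas phase. Outside that comparison, ωB97M-V/def2-TZVP, which benchmarks usually find more accurate, gives this step a barrier of 31.5 kcal/mol and a reaction energy of -2.5 kcal/mol on the same geometries.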